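`C[N+:1](C)(C)[N-:2][C:3](=[O:5])[c:9]1c(F)c(F)c(F)c(F)c1F`

Three methyl groups sit on N1, which carries a formal positive charge, and its neighbour N2 carries a formal negative charge and bears the acyl carbon C3, in the step drawn as `C[N+:1](C)(C)[N-:2][C:3](=[O:5])[c:9]1c(F)c(F)c(F)c(F)c1F>>C[N:1](C)C.Fc1c(F)c(F)[c:9]([N:2]=[C:3]=[O:5])c(F)c1F`. The step drawn here, read from left to right, is a Curtius-type rearrangement of an N-acyl aminimide, the carbon group passing from the acyl carbon to nitrogen as the tertiary amine leaves. The reactant is one overall neutral molecule, with its two opposite formal charges on directly bonded nitrogen atoms. C3 has three partners: N2, O5 through a double bond, and C9, a carbon of a six-membered benzene ring. The other five ring carbons each bear one fluorine atom, which places fluorine on both ring positions next to C9 and makes the ring a pentafluorophenyl group. Two products are drawn, and neither carries a formal charge. One is trimethylamine, built around N1. The other is pentafluorophenyl isocyanate, in which N2 stands between C9 and C3, and C3 is doubly bonded to both N2 and O5. Across the step, N2-N1 breaks, C9-C3 breaks and C9-N2 forms. C9 is the atom common to C9-C3 and C9-N2, and N2 is the atom common to C9-N2 and N2-N1. C3-N2 rises to a double bond. The structures are the gas-phase ones throughout, and a solvent model is laid on them in single-point calculations; every barrier is taken from the reactant at its lowest located minimum; the barriers told here are electronic energies, all at B3LYP-D3(BJ)/def2-SVP. This step has a barrier of 32.2 kcal/mol in the gas phase and one of 35.9 kcal/mol in a conductor-like polarizable continuum model of toluene, a shift of +3.7 kcal/mol with the change of medium. With 33 steps of this class counted, the median of the shifts is +2.9 kcal/mol, and +2.3 kcal/mol to +3.2 kcal/mol is the span of eight in ten; this step, itself counted, lies above that span. With a further step of the class in view, the barrier in the conductor-like model of toluene is estimated as the one in the gas phase plus 2.9 kcal/mol; the margin that goes with the estimate is 0.6 kcal/mol, the span's greatest distance from the median; no error of a continuum model is in that margin, only the spread of the shift. Worked through for this step, 32.2 kcal/mol plus 2.9 kcal/mol equals 35.1 kcal/mol, while the conductor-like model of toluene gives 35.9 kcal/mol; the two lie 0.8 kcal/mol apart, outside the margin; with nothing added the gap would be 3.7 kcal/mol.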